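The phenoxy member: `Cl[C:10]1=[C:4](Oc2ccccc2)[O:7][C:8](=[O:1])[C:2]1=[O:5]>>[O+:1]#[C-:8].Cl[C:10]([C:4](Oc1ccccc1)=[O:7])=[C:2]=[O:5]`. The 4-acetylphenyl member: `CC(=O)c1ccc([C:4]2=[C:10](Cl)[C:2](=[O:5])[C:8](=[O:1])[O:7]2)cc1>>CC(=O)c1ccc([C:4]([C:10](Cl)=[C:2]=[O:5])=[O:7])cc1.[C-:8]#[O+:1]`. Read from left to right, both reactions drawn here are of one class: each is a loss of carbon monoxide from a furan-2,3-dione to an alpha-oxoketene.

The two starting molecules differ at one place: the group on C4. In the phenoxy member, C4 carries a phenyl ring through an oxygen atom. In the 4-acetylphenyl member, it carries a benzene ring directly through carbon, and that ring has an acetyl group opposite the point of attachment.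

Each starting molecule is a five-membered ring of four carbons and one oxygen. Walk round it from the ring oxygen O7. O7 is bonded to C8, a carbonyl carbon bearing O1; C8 to C2, a carbonyl carbon bearing O5; C2 to C10, which bears chlorine; and C10, by the ring's double bond, to C4, which closes back to O7.

Two bonds break, the same two in both members: O7-C8 and C8-C2. C8 leaves with O1 as carbon monoxide, C8-O1 rising to a triple bond, and no bond forms between atoms that were apart. What stays behind is an open chain. O7-C4 rises to a double bond, which makes C4 a carbonyl carbon. C10-C4 drops to a single bond. C2-C10 rises to a double bond, and C2, still holding O5, is the ketene carbon. Chlorine stays on C10.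

The changed group stays on C4, next to O7, an atom that loses a bond. In the open-chain product, C4 is an ester carbonyl in the phenoxy member and a ketone carbonyl in the 4-acetylphenyl member.

Electronic energy and the level B3LYP-D3(BJ)/def2-SVP hold for every barrier here; no lower barrier is named where the two lie within 1.0 kcal/mol; both members' barriers are counted from the reactant at its lowest located minimum; both media are asked on one set of geometries, optimised in the gas phase. In the gas phase, the phenoxy member has a barrier of 21.1 kcal/mol and the 4-acetylphenyl member one of 35.0 kcal/mol, a gap of 13.9 kcal/mol with the phenoxy member as the lower. In a conductor-like polarizable continuum model of acetonitrile the calculation gives 24.5 kcal/mol for the phenoxy member and 37.7 kcal/mol for the 4-acetylphenyl member: the phenoxy member has the lower one, by 13.2 kcal/mol. From the gas phase to the conductor-like model of acetonitrile the phenoxy member's barrier moves by +3.4 kcal/mol and the 4-acetylphenyl member's by +2.7 kcal/mol; the gap between the two, counted as the 4-acetylphenyl member's barrier less the phenoxy member's, changes from +13.9 kcal/mol to +13.2 kcal/mol, by 0.7 kcal/mol. Across 345 counted pairs of 238 reactions in this class, a barrier's move has a median size of 3.0 kcal/mol, a gap's move one of 0.4 kcal/mol, and eight of ten gaps move by no more than 0.9 kcal/mol; of the 196 pairs whose gap is called in the gas phase, the order is kept in the conductor-like model of acetonitrile by 183, turned round by none and too close to call for 13; this pair is among those counted. Where a further pair of the class comes in, carry the gap over from the gas phase to the conductor-like model of acetonitrile unchanged and allow 0.9 kcal/mol, which covers eight cases of ten; against a gap's 0.4 kcal/mol, a barrier's own median move is 3.0 kcal/mol: twice as much or more; how true the continuum model is lies outside these numbers. This pair's gap moves by 0.7 kcal/mol, within the 0.9 kcal/mol that eight of ten keep; the pair's order holds: the phenoxy member has the lower barrier in the gas phase and in the conductor-like model of acetonitrile.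

How often such an estimate holds was counted on some computed cases of the class; for further cases it may hold less often.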